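`c1ccc(O[C:9](/[CH:6]=[CH:5]\[CH:2]=[CH2:7])=[CH2:8])cc1>>c1ccc(O[C:9]2=[CH:6][CH:5]=[CH:2][CH2:7][CH2:8]2)cc1`

`COC(=O)N[C:9](/[CH:6]=[CH:5]\[CH:2]=[CH2:7])=[CH2:8]>>COC(=O)N[C:9]1=[CH:6][CH:5]=[CH:2][CH2:7][CH2:8]1`

The two reactions shown share their class: either one, taken from left to right as drawn, is a 6 pi electrocyclic ring closure.

The single change between the two reactions is the group on C9: a phenoxy group in the phenoxy member, a methoxycarbonylamino group in the methoxycarbonylamino member. The phenoxy group is bonded to C9 through its oxygen atom, and the methoxycarbonylamino group through its nitrogen atom, which also carries one hydrogen atom and the carbonyl carbon. On the left-hand side of each member stands an open chain of six carbon atoms with three double bonds; it runs C8, C9, C6, C5, C2, C7, with C8 and C7 as its methylene ends. On the right-hand side of each member stands a six-membered carbon ring with two double bonds. For both members, C7-C8 forms as the new bond and closes the ring. C9-C8, C5-C6 and C7-C2 each drop to a single bond, while C6-C9 and C2-C5 each rise to a double bond. No connection between two atoms is gone from the right-hand side. On both sides of each member, the changed group sits directly on C9, an atom whose bonds change. The phenyl ring of the one group and the carbonyl and methoxy atoms of the other lie further off.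

One definition serves both members: right-hand side less left-hand side, taken between the reactant and the product, each at its lowest located minimum; a difference of 1.0 kcal/mol or less is too close to call; above that, the lower reaction energy is the more negative or less positive one; the structures of reactants and products were optimised once, at B3LYP-D3(BJ)/def2-SVP, and both levels use them; the four reaction energies are electronic energies, computed for the gas phase.

The phenoxy member's reaction energy at B3LYP-D3(BJ)/def2-SVP amounts to -19.0 kcal/mol, the methoxycarbonylamino member's to -21.2 kcal/mol, so that the methoxycarbonylamino member lies 2.2 kcal/mol lower.

Taken at B3LYP-D3(BJ)/def2-TZVP, the reaction energy is -16.0 kcal/mol in the phenoxy member's case and -18.2 kcal/mol in the methoxycarbonylamino member's, so that the methoxycarbonylamino member lies 2.2 kcal/mol lower.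

The difference, the methoxycarbonylamino member's reaction energy less the phenoxy member's, is what a formal exchange would cost or give: the methoxycarbonylamino member's reaction forwards together with the phenoxy member's backwards.

The step from B3LYP-D3(BJ)/def2-SVP to B3LYP-D3(BJ)/def2-TZVP changes the reaction energy of the phenoxy member by +3.0 kcal/mol and that of the methoxycarbonylamino member by +3.0 kcal/mol; the difference is -2.2 kcal/mol both times: unchanged to the tenth.

Within the class (108 counted pairs from 88 reactions), a pair's difference changes by a median of 0.5 kcal/mol, against 3.0 kcal/mol for a reaction energy alone, both as sizes; in eight pairs out of ten the change is 0.8 kcal/mol or less; a lower member can be named at B3LYP-D3(BJ)/def2-SVP in 81 pairs: at B3LYP-D3(BJ)/def2-TZVP the same member is lower in 63, the other in none, and the call is too close in 18; this pair was itself counted.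

If a further pair from the class is to be judged, take the difference at B3LYP-D3(BJ)/def2-TZVP to be its value at B3LYP-D3(BJ)/def2-SVP: within 0.8 kcal/mol of that value eight times out of ten; in 63 of the 81 ranked pairs the lower member stays the same; single reaction energies are shifted at least twice as much, 3.0 kcal/mol against 0.5 kcal/mol in the median; what is measured is the change of level, not the error of either level.

In this pair the difference is the same to the tenth at both settings, within the rule's 0.8 kcal/mol; and the methoxycarbonylamino member keeps the lower reaction energy from B3LYP-D3(BJ)/def2-SVP to B3LYP-D3(BJ)/def2-TZVP.

How often such an estimate holds was counted on some computed cases of the class; for further cases it may hold less often.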